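Which groups sit on the reacting atoms in `C=[C:7]=[C:4](C)[C:2](C)(N)[OH:6]>>C=[C:7]([OH:6])/[C:4](C)=[C:2](/C)N`? C2 carries a methyl group, an amino group and the hydroxyl group whose oxygen is O6; its neighbour C4 carries a methyl group; C7 carries a methylene end by a double bond. What changes in this step is this: a carbon-oxygen bond forms, a carbon-oxygen bond breaks, a carbon-carbon single bond becomes a double bond and a carbon-carbon double bond becomes a single bond; the class of this step holds steps that start from one molecule, taken from two public data sets and computed anew, that share one pattern of such changes with it. For the class it counts which bonds change and which of them share an atom, nothing else in the molecule; no member has more than 10 non-hydrogen atoms.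

What is the reactant? The molecule `C=[C:7]=[C:4](C)[C:2](C)(N)[OH:6]` is an allene: C7 is its central carbon, double-bonded to the methylene carbon on one side and to C4 on the other. C2 is a saturated carbon, joined to C4 by a single bond and holding both nitrogen and oxygen.

Which bonds change? C2 and C7 are both neighbours of C4, and O6 passes from C2 to C7 across that gap: C7-O6 forms and C2-O6 breaks. Along the carbon chain, C7-C4 drops to a single bond and C4-C2 rises to a double bond. At the saddle point, C7, C4, C2 and O6 form a ring of four atoms.

What is new in the product? The molecule `C=[C:7]([OH:6])/[C:4](C)=[C:2](/C)N` is a conjugated diene, with the hydroxyl group now on C7 and a new double bond at C2, which bears the amino group and its methyl group.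

Gas phase, electronic energies, barriers from the minimum at the reactant end of the path; the geometries come from B3LYP-D3(BJ)/def2-SVP.

This step's barrier reads 50.7 kcal/mol at B3LYP/def2-SVP and 51.1 kcal/mol at B3LYP-D3(BJ)/def2-SVP, a move by +0.4 kcal/mol. In its class, 302 steps computed alike, the same change comes to -0.4 kcal/mol in the median and to between -1.1 kcal/mol and +0.2 kcal/mol in eight of ten: this step lies over the upper end of that span. In the median the class hardly moves, by -0.4 kcal/mol: what matters is the allowance; take the barrier at B3LYP/def2-SVP of a next step computed alike and add the median of its class; the barrier at B3LYP-D3(BJ)/def2-SVP should lie within 0.7 kcal/mol of that: the sum lay that near in eight of ten or more of the steps counted. 0.4 kcal/mol is this step's miss with nothing added, 0.8 kcal/mol its miss with the median added (50.7 kcal/mol gives 50.3 kcal/mol, against 51.1 kcal/mol at B3LYP-D3(BJ)/def2-SVP); the second is outside the allowance; on this step the median added makes the miss larger, not smaller. The 302 steps counted include this step.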